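`CC(C)[C:7]#[N+:5][O-:8].C[C:1](C(F)(F)F)=[CH2:9]>>CC(C)[C:7]1=[N:5][O:8][CH2:9][C@:1]1(C)C(F)(F)F`

`CC(C)[C:7]#[N+:5][O-:8].C[C:1](F)=[CH2:9]>>CC(C)[C:7]1=[N:5][O:8][CH2:9][C@:1]1(C)F`

The two reactions drawn here belong to one class: read from left to right, each is a 1,3-dipolar cycloaddition of a nitrile oxide to an alkene.

The nitrile oxide is the same in the trifluoromethyl member and the fluoro member: an isopropyl group on C7, C7 triple-bonded to N5, and N5 bonded to O8, with a positive charge on N5 and a negative charge on O8. The alkene partner also has a common core in both: an unsubstituted methylene end, C9, double-bonded to C1, and a methyl group on C1. Two bonds form in both reactions: C7-C1 joins the nitrile oxide carbon to the substituted alkene carbon, and O8-C9 joins the nitrile oxide oxygen to the methylene end. No bond breaks outright. C1-C9 drops to a single bond, and C7-N5 is drawn as a triple bond on the left and a double bond on the right.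

The one change is the second substituent on C1. The trifluoromethyl member has a trifluoromethyl group there, attached through its carbon, and the fluoro member has a single fluorine atom. In each, the group sits directly on an atom that gains a bond. The products are five-membered isoxazoline rings made up of C7, N5, O8, C9 and C1. Each has the isopropyl group on C7, and C1 is a stereocentre carrying the methyl group and the varied group.

The numbers compared are electronic energies in the gas phase; for either member a barrier is the height above the separated molecules; at 1.0 kcal/mol or less a gap counts as too close to call; one set of geometries, from B3LYP-D3(BJ)/def2-SVP, serves both levels.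

At B3LYP-D3(BJ)/def2-SVP one finds a barrier of 8.4 kcal/mol for the trifluoromethyl member and of 14.2 kcal/mol for the fluoro member: the trifluoromethyl member has the lower barrier, by 5.8 kcal/mol.

The trifluoromethyl member's barrier stands at 13.6 kcal/mol and the fluoro member's at 19.1 kcal/mol at ωB97M-V/def2-TZVP; between the two lies a gap of 5.5 kcal/mol, the trifluoromethyl member being the lower.

Between B3LYP-D3(BJ)/def2-SVP and ωB97M-V/def2-TZVP the two barriers move by +5.2 kcal/mol (the trifluoromethyl member) and +4.9 kcal/mol (the fluoro member); the gap, the fluoro member's barrier less the trifluoromethyl member's, goes from +5.8 kcal/mol to +5.5 kcal/mol: a move of 0.3 kcal/mol.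

With 781 pairs of 884 reactions of this class counted, a single barrier moves by a median of 4.8 kcal/mol, the gap of a pair by a median of 0.3 kcal/mol, signs left aside; eight of ten gaps stay within 0.6 kcal/mol; counted over the 445 pairs whose gap is called at B3LYP-D3(BJ)/def2-SVP: the same order at ωB97M-V/def2-TZVP in 409, the other order in none, too close to call in 36; this pair is among those counted.

Should a further pair of this class come up, the gap at B3LYP-D3(BJ)/def2-SVP carries over to ωB97M-V/def2-TZVP as it is, within 0.6 kcal/mol in eight cases of ten; against a gap's 0.3 kcal/mol, a barrier's own median move is 4.8 kcal/mol: twice as much or more; these numbers are on the change of level alone, not on how true either level is.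

For this pair the gap's move is 0.3 kcal/mol: within the 0.6 kcal/mol that covers eight cases of ten; the trifluoromethyl member has the lower barrier at B3LYP-D3(BJ)/def2-SVP and at ωB97M-V/def2-TZVP alike: the order holds.

How often such an estimate holds was counted on some computed cases of the class; for further cases it may hold less often.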